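Notes for later, so I can rebuild this step from the drawing alone. Start at the reactant end of the path, where every bond is still as drawn: `C[C:7]1=[C:4](c2cccc([N+](=O)[O-])c2)[CH2:8][CH:3]=[CH:11][CH2:9]1>>C[c:7]1[c:4](-c2cccc([N+](=O)[O-])c2)[cH:8][cH:3][cH:11][cH:9]1.[H][H]`. As drawn, from left to right, this step is a loss of dihydrogen from a cyclohexa-1,4-diene to an arene.

The reactant in plain form is `CC1=C(c2cccc([N+](=O)[O-])c2)CC=CC1`. It holds one non-aromatic six-membered carbon ring, and I walk round it by label: C7, C4, C8, C3, C11, C9, then back to C7. Two double bonds are drawn in that ring, C4-C7 and C11-C3. Between them stand the two methylene carbons, C8 and C9, with two hydrogens each. They face each other across the ring: three ring bonds separate them whichever way round I go. C3 and C11 carry one hydrogen each. C7 bears a methyl group. C4 bears a phenyl ring, and that phenyl ring has a nitro group meta to its link to C4.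

Now the reacting atoms. The hydrogens that leave are H8 on C8 and H9 on C9. Neither C8 nor C9 carries a substituent of its own; the groups sit one atom away. C8 has C4, with the nitrophenyl group, on one side and C3, with only its hydrogen, on the other. C9 has C7, with the methyl group, on one side and C11, with only its hydrogen, on the other. The second hydrogen on each of C8 and C9 stays put.

The product side is two molecules: `C[c:7]1[cH:9][cH:11][cH:3][cH:8][c:4]1-c1cccc([N+](=O)[O-])c1` and `[H][H]`. The first is the same six-carbon ring as an arene, with the methyl group on C7 and the nitrophenyl group on the neighbouring C4, and C8, C3, C11 and C9 now carry one hydrogen each. The nitrophenyl ring comes through unchanged.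

Bond by bond: one bond forms, H8-H9, the new bond of dihydrogen. Two bonds break, H8-C8 and C9-H9. Four ring bonds drawn single in the reactant gain double-bond character: C8-C4, C8-C3, C7-C9 and C9-C11. The two drawn double bonds, C4-C7 and C11-C3, drop in bond order as all six ring bonds become bonds of one arene. The question for the path is how far these bonds have come at the saddle point.

Counted from the minimum at the reactant end of the path, the energies are electronic, at B3LYP-D3(BJ)/def2-SVP in the gas phase; how far a bond has come is measured by the share made of its change in Wiberg bond order from end to end of the path. This step's barrier is 45.3 kcal/mol and its reaction energy -2.2 kcal/mol. At the saddle point H8-H9 measures 1.03 Å (bond order 0.43), H8-C8 measures 1.50 Å (bond order 0.46) and C9-H9 measures 1.51 Å (bond order 0.45). On the mean the three forming and breaking bonds have come 48% of their way at the saddle point; the 45 steps of its class computed alike show a median of 47%, eight of ten between 46% and 48%: this step lies at the upper edge of that span, within a point of its end. Cut in two at their median reaction energy, -3.4 kcal/mol, these steps part so: the more downhill half has its saddle points at a median of 46%, the other half at 48%: in this class the bonds have come less far at the saddle points of the more downhill steps; this step is of the less downhill half. Its class beside two others computed alike, in the order of their median reaction energies; each gives that median and the median of how far the bonds have come at the saddle points: 120 steps of the kind a 1,3-dipolar cycloaddition of an azomethine imine to an alkene: -37.5 kcal/mol, 31%; 195 steps of the kind a rearrangement of an isocyanide to a nitrile: -19.3 kcal/mol, 61%; this step's own class, 45 steps: -3.4 kcal/mol, 47%. A next step of this step's class has one point to allow for around the class's median: eight of ten or more of its steps keep within that; less far the more downhill that next step is.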